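Notes to self on the step `CC[c:5]1o[cH:6][cH:4][cH:9]1.NC(=O)[CH:8]=[CH2:2]>>CC[C@:5]12O[C@H:6]([CH:4]=[CH:9]1)[C@@H:8](C(N)=O)[CH2:2]2`. Start from what is drawn. The furan `CC[c:5]1[cH:9][cH:4][cH:6]o1` carries an ethyl group on C5, next to the ring oxygen; C6, on the other side of that oxygen, bears only hydrogen. In `[CH2:2]=[CH:8]C(N)=O` the primary amide group sits on C8, and C2 is the methylene end. C5-C2 forms and C6-C8 forms, giving `CC[C@@:5]12[CH:9]=[CH:4][C@@H:6](O1)[C@@H:8](C(N)=O)[CH2:2]2`, a bicycle with an oxygen bridge. C5-C9 drops to a single bond, C4-C6 drops to a single bond, C2-C8 drops to a single bond, and C9-C4 rises to a double bond. At the saddle point the reacting atoms make a ring of six atoms, in the exo shape, with the amide carbonyl group s-cis to the reacting C2-C8 double bond.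

What would one guess with no numbers at hand? The forecaster reasoned that the furan gives up its cyclic stabilisation, so the release of energy should stay small. It reasoned that the new single bonds would only partly make up for that loss. For the barrier, the forecaster thought of the amide alkene as a mildly activated partner for an alkyl furan and expected a typical value for such a pair.

Convention before any number: energies are given in electronic energy at ωB97M-V/def2-TZVP//B3LYP-D3(BJ)/def2-SVP in the gas phase, unless something else is named, and a barrier is counted from the separated molecules. For the climb to the saddle point the calculation gives a barrier in electronic energy above the separated molecules at ωB97M-V/def2-TZVP//B3LYP-D3(BJ)/def2-SVP in the gas phase that comes to 18.8 kcal/mol. The blind forecast of 24.0 kcal/mol for the barrier in electronic energy above the separated molecules at ωB97M-V/def2-TZVP//B3LYP-D3(BJ)/def2-SVP in the gas phase lies 5.2 kcal/mol over the calculated value. Across the whole step it finds a reaction energy of -16.7 kcal/mol in electronic energy between the separate, relaxed molecules of the two sides at ωB97M-V/def2-TZVP//B3LYP-D3(BJ)/def2-SVP in the gas phase. On that quantity, the blind forecast of -13.0 kcal/mol for the reaction energy in electronic energy between the separate, relaxed molecules of the two sides at ωB97M-V/def2-TZVP//B3LYP-D3(BJ)/def2-SVP in the gas phase lies 3.7 kcal/mol over the calculated value.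

Now the starting point of the count. With the other zero, the same saddle point has a barrier in electronic energy above the complex of the two partners at ωB97M-V/def2-TZVP//B3LYP-D3(BJ)/def2-SVP in the gas phase that comes to 24.2 kcal/mol. At the level of the geometry itself, counted from the complex of the two partners the barrier in electronic energy at B3LYP-D3(BJ)/def2-SVP in the gas phase is 7.3 kcal/mol higher than counted from the separated molecules. One caution: in a basis of this size each partner borrows the other's basis functions once the two are close, which lowers the complex and the transition state by a few kcal/mol against the separated molecules (basis-set superposition).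

Last, the level of theory, zero back at the two free molecules: on the geometries optimised at B3LYP-D3(BJ)/def2-SVP, the saddle point's and those of the minima on both sides, the barrier in electronic energy above the separated molecules in the gas phase comes to 15.9 kcal/mol at B3LYP-D3(BJ)/def2-SVP, 15.6 kcal/mol at M06-2X/6-31G(d), 17.7 kcal/mol at ωB97X-D/def2-SVP and 18.8 kcal/mol at ωB97M-V/def2-TZVP. Against the geometry's own level the shifts go like this: set against B3LYP-D3(BJ)/def2-SVP, M06-2X/6-31G(d)//B3LYP-D3(BJ)/def2-SVP moves the barrier, counted from the separated molecules, by 0.3 kcal/mol, which counts as about the same, both in electronic energy in the gas phase. And for the next one, set against B3LYP-D3(BJ)/def2-SVP, ωB97X-D/def2-SVP//B3LYP-D3(BJ)/def2-SVP raises the barrier, counted from the separated molecules, by 1.8 kcal/mol, both in electronic energy in the gas phase.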